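For the bonds that have to be made and broken, start from the drawing: `CS[C:8]1=[C:2](C)[C@:10]2(Cl)[C:4](=O)[O:3][C@H:7]1[CH:9]=[CH:1]2>>O=[C:4]=[O:3].CS[c:8]1[cH:7][cH:9][cH:1][c:10](Cl)[c:2]1C`. The step drawn here, read from left to right, is a retro-Diels-Alder loss of carbon dioxide from the bicyclic adduct of a 2-pyrone and an alkyne.

Two bonds break, C10-C4 and C7-O3, and no bond forms between atoms that were apart. The reactant is a bicycle with C10 and C7 as its bridgeheads. Three bridges of two atoms each join them: C2 and C8, linked by a double bond; C1 and C9, linked by a double bond; and the lactone bridge of C4 and O3, where C4 carries the carbonyl oxygen. C10 bears chlorine, C7 bears hydrogen, C2 bears a methyl group and C8 a methylthio group. Both breaking bonds run from a bridgehead into the lactone bridge. That bridge leaves as carbon dioxide, in which O3-C4 rises to a double bond. The two carbon bridges and the bridgeheads make up the benzene ring of the product: C10-C1, C10-C2, C7-C8 and C7-C9 gain double-bond character, and C1-C9 and C2-C8, drawn double in the reactant, are now ring bonds of the benzene. Each bridgehead now has three neighbours: chlorine and two ring carbons on C10, hydrogen and two ring carbons on C7.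

The two barriers told here count from the reactant at its lowest located minimum; in this class one molecule passes through the saddle point; all at B3LYP-D3(BJ)/def2-SVP in the gas phase, the geometries and harmonic frequencies too. Vibrations keep half a quantum each even at absolute zero: the zero-point energy; its change on the way to the saddle point goes into the barrier. This step has an electronic barrier of 15.1 kcal/mol; with zero-point energy it stands at 13.4 kcal/mol: a correction of -1.7 kcal/mol. In the 356 steps counted for this class the median correction is -1.7 kcal/mol, four in five from -1.9 kcal/mol to -1.5 kcal/mol; this step's correction lies inside that range. The rule to carry over: electronic barrier less 1.7 kcal/mol gives the barrier with zero-point energy, within 0.2 kcal/mol for at least four in five counted steps. Checked on this step itself: 13.4 kcal/mol from the rule, 13.4 kcal/mol from the calculation, a distance of 0.0 kcal/mol, inside the margin.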